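In `CO[B:4](OC)[CH2:3][C:6](C(F)(F)F)=[O:5]>>CO[B:4](OC)[O:5][C:6](C(F)(F)F)=[CH2:3]` the bonds to deal with are B4-O5, which has to be made, and B4-C3, which has to be broken. The step drawn here, read from left to right, is a 1,3-shift of boron from carbon to oxygen in an alpha-boryl ketone. The starting material is a ketone that carries boron on the carbon next to its carbonyl group. The carbonyl carbon, C6, has a double bond to O5 and single bonds to two carbons: that of the trifluoromethyl group and the methylene carbon C3. C3 carries two hydrogens and a single bond to B4. B4 has three neighbours as drawn: C3 and the oxygens of two methoxy groups. That gives an open chain of four reacting atoms, B4, C3, C6 and O5, with boron at one end and the carbonyl oxygen at the other. The reactant has no bond between those two ends. Boron and this oxygen are linked through C3 and C6 alone. The groups around the chain take no part in the bond changes as drawn: the two methoxy groups stay on B4, the trifluoromethyl group stays on C6, and the two hydrogens stay on C3. Nothing is added or lost: the two structures are isomers, and neither has a formal charge on any atom.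

The product is an enol borate. The new B4-O5 bond gives B4 three oxygens and no carbon, and O5 bridges boron and C6. C3-C6 rises to a double bond, and C6-O5 drops to a single bond. C3 is now a terminal methylene end, bonded to nothing but C6 and its two hydrogens.

B3LYP-D3(BJ)/def2-SVP, gas phase, for energies, geometries and harmonic frequencies alike; in this class one molecule passes through the saddle point, and both barriers count from the reactant at its lowest located minimum. Zero-point energy is what a molecule's vibrations keep at absolute zero; a barrier takes in its change from starting point to saddle point. In electronic energy 32.6 kcal/mol, with zero-point energy 31.0 kcal/mol: this reaction's correction comes to -1.6 kcal/mol. Four in five of 59 counted reactions of the class show a correction from -2.0 kcal/mol to -0.1 kcal/mol, median -0.8 kcal/mol. For a further reaction of the class: its electronic barrier less 0.8 kcal/mol, margin 1.2 kcal/mol: enough in at least four of five counted reactions. For this reaction the median correction gives 31.8 kcal/mol, the computed barrier 31.0 kcal/mol: a gap of 0.8 kcal/mol, inside the margin.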